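`CN(C)C(=O)[C@H:2]1[CH2:3][C:1](=O)[N:8]1C`

What has to happen to the bonds C3-C1 and C2-N8 in `CN(C)C(=O)[C@H:2]1[CH2:3][C:1](=O)[N:8]1C>>CN(C)C(=O)[CH:2]=[CH2:3].C[N:8]=[C:1]=O`?

As drawn, from left to right, this step is a [2+2] cycloreversion of a beta-lactam to an alkene and an isocyanate.

Which molecule stands on the left? It is `CN(C)C(=O)[C@H:2]1[CH2:3][C:1](=O)[N:8]1C`, a single molecule with a four-membered ring of three carbons and one nitrogen. The ring nitrogen is N8, and C1 is the ring's carbonyl carbon.

Which bonds are gone on the right? C3-C1 breaks, and C2-N8 breaks. These two bonds share no atom.

Which bonds are new on the right? No bond joins two atoms that stand apart on the left. C3-C2 rises to a double bond, and N8-C1 rises to a double bond.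

Which molecules stand on the right? There are two: the alkene `CN(C)C(=O)[CH:2]=[CH2:3]`, which holds C2 and C3, and methyl isocyanate `C[N:8]=[C:1]=O`, which holds N8 and C1.

What sits at the reacting atoms? The dimethylamide group stands on C2, which is a stereocentre in the reactant and an alkene carbon in the product. C3 is a ring methylene group in the reactant and the methylene end of the alkene in the product. The carbonyl oxygen stands on C1, and the methyl group stands on N8.

In this class one molecule becomes two; both reaction energies are taken between the separate, relaxed molecules of the two sides, the reactant side's energy being taken off the product side's; a single level serves throughout, B3LYP-D3(BJ)/def2-SVP in the gas phase, for geometries and harmonic frequencies too; each species counts as an ideal gas at 1 atm, 298.15 K. A correction of -17.5 kcal/mol leads from this step's reaction energy of 19.1 kcal/mol in electronic energy to 1.6 kcal/mol in free energy. One molecule ends as two, so vibration has turned into free motion: the entropy term alone comes to -15.0 kcal/mol; the remaining -2.5 kcal/mol of the correction comes from zero-point energy and thermal enthalpy. Class aside, over 8,144 computed steps in which one molecule becomes two, none larger than 24 non-hydrogen atoms, the median correction is -15.1 kcal/mol, four in five from -17.1 kcal/mol to -13.3 kcal/mol; for a step whose class is not counted, that gives: electronic reaction energy less 15.1 kcal/mol, margin 2.0 kcal/mol. The margin is too narrow for some kinds of splitting, though, which take off about 18 kcal/mol. -16.8 kcal/mol is the median correction of 46 counted steps of this one class; four in five of them lie from -17.9 kcal/mol to -16.2 kcal/mol; this step lies inside that range. The reaction energy in free energy of a further step of this class is estimated by its electronic reaction energy less 16.8 kcal/mol, the margin being 1.1 kcal/mol, that range's farthest reach from its median; what the margin covers is the correction's spread, not the error of a reaction energy. This step by the coarser rule: 4.0 kcal/mol, against 1.6 kcal/mol from the calculation, a gap of 2.4 kcal/mol, outside that rule's margin of 2.0 kcal/mol. By the class's median, 19.1 kcal/mol less 16.8 kcal/mol, the estimate for this step is 2.3 kcal/mol: a gap of 0.7 kcal/mol to the computed 1.6 kcal/mol, inside the class's margin of 1.1 kcal/mol; here the class's rule comes nearer.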